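How high is the barrier of the step below, and how long are its two changing bonds at the transition state?

The forecaster could see the drawn structures and the bonds that change, and it could see no computed number. The step as drawn is `Cc1c(CCOc2cc3c(cc2)[C@@H]([C@@H]([C:1]([O-:6])=O)CC)CC3)c(C)no1.c1c([CH2:4][Br:7])ccc(c1)F>>c1(C)noc(c1CCOc1ccc2[C@H](CCc2c1)[C@H](CC)[C:1]([O:6][CH2:4]c1ccc(cc1)F)=O)C.[Br-:7]`. The step is a displacement of halide from an alkyl halide by a carboxylate. In the reactants O6 belongs to the carboxylate on C1, and C4 is the methylene carbon between the fluorophenyl ring and Br7. In the products O6 is bonded to C4 in a benzyl ester, and bromide stands alone. O6-C4 forms and C4-Br7 breaks in the same step.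

The forecaster reasoned that O6 would attack C4 from the back while bromide left. It judged C4 to be an open primary carbon, and it expected the aromatic ring to help the transition state by overlap with the orbital developing at C4. It expected the partners to give up part of their attraction as O6 moved behind C4, which would add to the barrier. The forecaster reasoned that the delocalized carboxylate was only moderately nucleophilic, so some barrier should remain. From these points the forecaster concluded on one value for the free-energy barrier.

For the geometry, the forecaster argued that a carboxylate was a far stronger base than bromide, so the step should give out energy. The forecaster reasoned that O6-C4 should be long at the transition state compared with the ester bond in the product. It expected a loose transition state for benzylic substitution, with C4-Br7 clearly stretched beyond a normal carbon-bromine bond. It guessed a length for each of the two bonds.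

OrbMol v2 (a neural network potential) yielded both energies and geometries. Energies are gas-phase free energy (1 atm, 298 K, low modes treated after Grimme), measured from the two partners' complex, if nothing else is said. This step has a barrier of 13.2 kcal/mol. The blind guess of 10.0 kcal/mol for the barrier lay 3.2 kcal/mol too low. The barrier rests on one starting conformer.

Next comes the structure of the saddle point. Charges and Wiberg bond orders are those of GFN2-xTB. The three reacting atoms stand with O6-C4-Br7 at 167° at the saddle. Around C4 the optimised structure has O6-C4 with a bond order of 0.29 at the saddle and C4-Br7 with a bond order of 0.50. On the carboxylate side stands C1-O6 with a bond order of 1.39.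

Turning to the bond to bromine, the geometries show C4-Br7 measuring 1.97 Å at the reactant end and C4-Br7 at 2.44 Å at the saddle point. The guess of 2.37 Å for C4-Br7 lay 0.07 Å too short. The new ester bond appears with O6-C4 at 1.46 Å in the path's last minimum and O6-C4 at 2.08 Å at the transition state. The guess of 2.05 Å for O6-C4 turned out 0.03 Å too short. The potential aims to copy ωB97M-V/def2-TZVPD.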